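`CC[N+:7](=[CH2:2])[O-:1].COC[C:4](C)=[S:5]`

One group is changed between the two reactions: the substituent on N7 of the dipole is ethyl in `C=[N+]([O-])CC` and cyclopropyl in `C=[N+]([O-])C1CC1`. The other molecule is the same in both, the thiocarbonyl compound `COCC(C)=S`. As drawn, the ethyl reaction is `CC[N+:7](=[CH2:2])[O-:1].COC[C:4](C)=[S:5]>>CC[N:7]1[CH2:2][S:5][C@@:4](C)(COC)[O:1]1` and the cyclopropyl reaction is `C1CC1[N+:7](=[CH2:2])[O-:1].COC[C:4](C)=[S:5]>>COC[C@:4]1(C)[O:1][N:7](C2CC2)[CH2:2][S:5]1`.

Where does the change sit relative to the reacting atoms? Two bonds form, C2-S5 and O1-C4, and a ring of five atoms closes. N7 forms no new bond of its own. It is the middle atom of the dipole, and the group on it stands next to C2 and O1, the two dipole atoms that do.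

What does the change do to the barrier? Energies are given in electronic energy at ωB97M-V/def2-TZVP//B3LYP-D3(BJ)/def2-SVP in the gas phase and a barrier is counted from the separated molecules, unless something else is named. In the calculation, going from the cyclopropyl member to the ethyl member lowers the barrier in electronic energy above the separated molecules at ωB97M-V/def2-TZVP//B3LYP-D3(BJ)/def2-SVP in the gas phase by 1.8 kcal/mol, from -1.4 kcal/mol to -3.2 kcal/mol.

Is anything different at the saddle point itself? Each member has an endo transition state, with the reacting atoms in a ring of five atoms. The bond orders are of Wiberg's kind, in the IAO basis, at B3LYP-D3(BJ)/def2-SVP. Where on the path does each saddle point stand? For both members, the transition state is early in both members.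

Each forming bond starts at an atom bonded to N7. How far has C2-S5 come in each member, then O1-C4, and how evenly do the two change? Here the calculation sets the members side by side: the two members are about the same in the mean share of their change in bond order that the two forming bonds have made, the share of its change in bond order that C2-S5 has made, the share of its change in bond order that O1-C4 has made and the synchronicity, all at the transition state.

Where does each step end? C2-N7 and S5-C4 each drop to a single bond. The ethyl member ends in `CCN1CS[C@@](C)(COC)O1`, the cyclopropyl member in `COC[C@]1(C)ON(C2CC2)CS1`. How do the two reaction energies compare? In the calculation, the reaction energy in electronic energy between the separate, relaxed molecules of the two sides at ωB97M-V/def2-TZVP//B3LYP-D3(BJ)/def2-SVP in the gas phase for the cyclopropyl member, -33.7 kcal/mol, is lower than that for the ethyl member, -32.1 kcal/mol.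

The two barriers appear again at the level used for the geometries, where the barrier in electronic energy above the separated molecules at B3LYP-D3(BJ)/def2-SVP in the gas phase for the cyclopropyl member, -6.3 kcal/mol, is higher than that for the ethyl member, -7.9 kcal/mol.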